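Question: which bonds change between the labelled atoms of this step, and which groups sit at those atoms?

The reactant, `C[N+:8](C)([O-:7])[CH2:2]/[CH:4]=[CH:9]/c1ccc(C#N)cc1`, holds at N8 two methyl groups, the oxygen O7 and the methylene carbon C2. C2 is bonded to C4, which carries one hydrogen and is joined by a double bond, drawn trans, to C9. C9 carries one hydrogen and a benzene ring with a cyano group para to the point of attachment. The product is `C[N:8](C)[O:7][C@@H:9](c1ccc(C#N)cc1)[CH:4]=[CH2:2]`. As drawn, from left to right, this step is a [2,3]-Meisenheimer rearrangement of an allylic amine oxide.

The reactant is a neutral molecule with a formal positive charge on N8 and a formal negative charge on O7. The five atoms O7, N8, C2, C4 and C9 form an open chain in it, with O7 and C9 at its two ends. C9-O7 forms and joins those ends. C2-N8 breaks. C4-C2 rises to a double bond, and C9-C4 drops to a single bond. In the product, N8 and O7 carry no formal charge, and the dimethylamino group sits on O7. C2 is the terminal methylene carbon of a vinyl group on C9. C9 bears four different groups, namely O7, C4, the cyano-substituted ring and a hydrogen, and it is a stereocentre, drawn with one configuration.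

A barrier is counted from the reactant at its lowest located minimum; every barrier here is an electronic energy at B3LYP-D3(BJ)/def2-SVP; the structures are the gas-phase ones throughout, and a solvent model is laid on them in single-point calculations. This step's barrier is 15.3 kcal/mol in a conductor-like polarizable continuum model of acetonitrile and 14.3 kcal/mol in the SMD (solvation model based on density) continuum model of acetonitrile: a change of -1.0 kcal/mol. Across the 43 steps counted in this class, the shifts centre on a median of -1.0 kcal/mol, with eight of ten inside -1.5 kcal/mol to -0.8 kcal/mol; this step, itself counted, lies within that span. As for a further step of this class, the class's rule gives that step's barrier in the SMD model of acetonitrile as the one in the conductor-like model of acetonitrile less 1.0 kcal/mol; the margin that goes with the estimate is 0.5 kcal/mol, the farthest that the span runs from its median; the margin is as wide as the shift scatters in the class and says nothing of a model's accuracy. Put to this step, the rule gives 15.3 kcal/mol less 1.0 kcal/mol, or 14.3 kcal/mol: to the tenth the barrier computed in the SMD model of acetonitrile; with nothing taken off the gap would be 1.0 kcal/mol. On the same geometries the more reliable ωB97M-V/def2-TZVP puts this step's gas-phase barrier 12.2 kcal/mol higher than B3LYP-D3(BJ)/def2-SVP does.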